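How high is the barrier of the step `C/[N:5]=[C:9](\C)[O:8][c:7]1cccc(-c2ccoc2)c1>>C[N:5]([C:9](C)=[O:8])[c:7]1cccc(-c2ccoc2)c1`, and what does its transition state look like?

The forecaster could see the two structures, the bonds that change, the level and the medium, but it could see no number of the calculation. The structures show this much. In the reactant, C7 is a carbon of a benzene ring and is bonded to O8. O8 is bonded to C9, which carries a methyl group and a double bond to N5, and N5 carries the other methyl group. A furyl group sits on the benzene ring, meta to C7. In the product, N5 is bonded to C7, to C9 and to its methyl group, while C9 has a double bond to O8 and a single bond to N5. The new bond C7-N5 forms and the old bond C7-O8 breaks.

The step drawn here, read from left to right, is a Chapman rearrangement.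

The forecaster pictured a nucleophilic aromatic substitution with N5 and O8 tethered through C9. It reasoned that C7 would become a pseudo-tetrahedral centre inside a ring of N5, C9, O8 and C7. The forecaster expected the nitrogen lone pair to reach C7 at a poor angle. It reasoned that no strong electron-withdrawing group would be in place to help the benzene ring take up negative charge. The forecaster assumed that the meta furyl group would act as a weak inductive perturbation. These features were thought to add to the barrier. The forecaster thought the driving force large, since an amide carbonyl would be far more stable than the starting group. It expected that gain to arrive only after the ring had been traversed. The forecaster concluded that the transition state would therefore be central, with the new bond partly made and the old one partly broken. Both C7-N5 and C7-O8 should stand stretched beyond their normal lengths at that point. The forecaster expected C7-O8 to be slightly the shorter of the two, since oxygen would be the better leaving group and its bond would lengthen more easily, but this last reason runs backwards: easier lengthening would by itself argue for a longer bond.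

The calculation now takes up these questions in turn. The level is ωB97M-V/def2-TZVP//B3LYP-D3(BJ)/def2-SVP in the gas phase and the energies are given in free energy (harmonic, 1 atm), unless something else is named; a barrier is counted from the minimum at the reactant end of the path.

For the climb to the transition state, the calculation gives a 40.4 kcal/mol barrier in free energy (harmonic, 1 atm) above the minimum at the reactant end of the path at ωB97M-V/def2-TZVP//B3LYP-D3(BJ)/def2-SVP in the gas phase. The blind forecast of 40.0 kcal/mol for the barrier in free energy (harmonic, 1 atm) above the minimum at the reactant end of the path at ωB97M-V/def2-TZVP//B3LYP-D3(BJ)/def2-SVP in the gas phase came out 0.4 kcal/mol too low, which counts as a hit. For the whole step it has a reaction energy of -15.5 kcal/mol in free energy (harmonic, 1 atm) between the minima at the two ends of the path at ωB97M-V/def2-TZVP//B3LYP-D3(BJ)/def2-SVP in the gas phase.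

Next comes the geometry of the saddle point. The optimised structure has C7-N5 measuring 1.82 Å at the transition state. The forecast of 1.95 Å for C7-N5 came out 0.13 Å too long, which counts as a hit. The path closes with C7-N5 measuring 1.43 Å at the product end of the path.

The bond to oxygen starts from C7-O8 measuring 1.38 Å at the reactant end of the path, and the saddle point has C7-O8 measuring 1.70 Å at the transition state. The forecast of 1.90 Å for C7-O8 came out 0.20 Å too long.

There remains the look of the transition state, and for that the electrons count as well as the distances. By bond order is meant the Wiberg bond order in the IAO basis, by charge the IAO charge, at B3LYP-D3(BJ)/def2-SVP. The two bonds to C7 show a C7-N5 bond order of 0.51 at the transition state and a C7-O8 bond order of 0.57. The two bonds to C9 inside the same ring of atoms show an O8-C9 bond order of 1.27 and a C9-N5 bond order of 1.56.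

On the nitrogen, the calculation sets N5 with a charge of -0.33 e at the reactant end of the path beside N5 with a charge of -0.22 e at the transition state. On the oxygen, it sets O8 with a charge of -0.33 e at the reactant end of the path beside O8 with a charge of -0.39 e at the transition state.

Progress along the path can be read from the bond orders. C7-N5 has covered 49% of the way to its product bond order, and C7-O8 has covered 41% of the way to its product bond order. On average the two forming and breaking bonds stand at 45% of their change in bond order. The same structure has a synchronicity of 0.91 at the transition state. Along the path the bonds change in one stage. The blind forecast that the transition state would be central holds: the transition state is central.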